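The question is how high the barrier of the step `CC(=O)N(C)c1cc[c:3]([N:5]=[N+:9]=[N-:2])[n:1]c1>>CC(=O)N(C)c1cc[c:3]2[n:5][n:9][n:2][n:1]2c1` lies and what its transition state looks like, reasoning from the structures and then turning to the calculation.

The forecaster pictured the azide bending so that its terminal nitrogen N2 would swing toward the lone pair of the ring nitrogen N1.

The step drawn here, read from left to right, is an azide-tetrazole ring closure.

The structures give the frame of the answer. In the drawn reactant the chain N5, N9, N2 hangs on C3, and C3 is bonded to N1 inside the pyridine ring. N1-N2 is the one bond that forms, and the drawing shows no bond that breaks. The product has a five-membered ring fused to the six-membered ring of the reactant. The amide group, with its methyl and acetyl substituents on nitrogen, sits on the ring carbon para to C3 and meta to N1.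

The forecaster judged that the barrier would depend on how far the azide had to bend and on how nucleophilic N1 would be. It reasoned that the acetyl group would damp the lone-pair donation of the amide nitrogen. It concluded that the effect on N1 would be small and roughly neutral. The barrier should therefore lie close to that of the same closure without the amide group. The forecaster expected much of the cost to come from the in-plane bending of the azide, and it expected the loss of azide delocalization to add to that cost.

The forecaster then turned to the forming bond. It assumed that N1 and N2 would start apart in the azide and end at bonding distance in the tetrazole. The transition state should lie roughly midway between those two distances, and that midpoint would give the length guessed for N1-N2. The forecaster pictured bending at N9 as underway there, while the new ring would still lack its final electronic character. The forecaster expected a central transition state that would resemble neither side.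

The calculation now takes over, beginning with the shape of the path. The path has a single stage, with a single imaginary frequency of 275i cm-1.

Energies come next, and unless something else is named, an energy here is an electronic energy at ωB97M-V/def2-TZVP on geometries from B3LYP-D3(BJ)/def2-SVP in the gas phase, and a barrier is counted from the reactant at its lowest located minimum. Between the two sides of the step the calculation finds a -3.2 kcal/mol reaction energy in electronic energy between the separate, relaxed molecules of the two sides at ωB97M-V/def2-TZVP//B3LYP-D3(BJ)/def2-SVP in the gas phase.

The surrounding medium enters as a shift on the climb. Going from the gas phase to the SMD (solvation model based on density) continuum model of toluene at B3LYP-D3(BJ)/def2-SVP, in electronic energy, lowers the barrier, counted from the reactant at its lowest located minimum, by 2.0 kcal/mol. Going from the gas phase to the SMD (solvation model based on density) continuum model of acetonitrile at B3LYP-D3(BJ)/def2-SVP, in electronic energy, lowers the barrier, counted from the reactant at its lowest located minimum, by 3.4 kcal/mol.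

For the height of the climb itself, with the saddle point and the minima on both sides kept as optimised at B3LYP-D3(BJ)/def2-SVP, the barrier in electronic energy above the reactant at its lowest located minimum in the gas phase comes to 22.3 kcal/mol at B3LYP-D3(BJ)/def2-SVP, 19.5 kcal/mol at B3LYP-D3(BJ)/6-31G(d), 24.0 kcal/mol at M06-2X/6-311+G(d,p), 22.6 kcal/mol at PBE0-D3(BJ)/def2-SVP and 21.9 kcal/mol at ωB97M-V/def2-TZVP. The blind forecast of 22.0 kcal/mol for the barrier in electronic energy above the reactant at its lowest located minimum at ωB97M-V/def2-TZVP//B3LYP-D3(BJ)/def2-SVP in the gas phase came out 0.1 kcal/mol too high, which counts as a hit.

The forming bond is the next question. Bond orders are Wiberg bond orders in the IAO basis and charges are IAO charges, at B3LYP-D3(BJ)/def2-SVP. Along the path the new bond shows N1-N2 measuring 1.35 Å at the product end of the path and N1-N2 measuring 1.97 Å at the transition state. The forecast of 2.00 Å for N1-N2 came out 0.03 Å too long, which counts as a hit.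

Which charges sit on the two atoms of the new bond? The ring nitrogen carries -0.31 e on N1 at the reactant end of the path and -0.18 e on N1 at the transition state. The chain end carries -0.14 e on N2 at the reactant end of the path and -0.08 e on N2 at the transition state.

How far have the bonds come at the top of the climb? Three of the bonds whose computed order changes stand at a bond order of 0.46 for N1-N2, a bond order of 1.18 for C3-N5 and a bond order of 2.07 for N9-N2. N1-N2 has covered 37% of the way to its product bond order. The blind forecast that the transition state would be central does not hold: this is an early transition state.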